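The forecaster had before it the two reactants, `C[C:4](C)=[NH:8]` and `C1[CH2:9][CH:7]1[OH:1]`, the single product `C[C:4](C)([NH2:8])[CH2:9]C[CH:7]=[O:1]`, and the list of bonds that change. It had no geometry of the saddle point and no energy. What the drawn structures show is plain enough. C9-C4 forms and H1-N8 forms. C7-C9 breaks, which opens the three-membered ring, and O1-H1 breaks. C7-O1 rises to a double bond, and C4-N8 drops to a single bond. The reacting atoms O1, C7, C9, C4, N8 and H1 make up a ring of six atoms at the transition state.

From these structures the forecaster reasoned that all four bond changes would belong to one cyclic group transfer. It expected the product side to be strongly favoured, since a small ring would open, a carbonyl group would appear and a new carbon-carbon single bond would be paid for with a carbon-nitrogen double bond. The forecaster argued that this should keep the new carbon-carbon contact long at the saddle point, and that the two methyl groups on C4 should lengthen it further. The forecaster thought that the basic nitrogen would take up the proton readily, so the oxygen-hydrogen bond was expected to be stretched but not broken. With the proton transfer advanced and the carbon-carbon bonding behind it, the forecaster judged that the transition state would be central overall. For the barrier the forecaster reasoned from cyclic group transfers of this ring size, expecting the ring opening to reduce the cost and the weak acceptor and its tertiary carbon to add to it.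

Now the calculation, beginning with geometry. The saddle point shows C9-C4 at 2.51 Å and H1-N8 at 1.08 Å and C7-C9 at 1.85 Å and O1-H1 at 1.51 Å at the transition state. A word on definitions comes next: the bond orders are of Wiberg's kind, in the IAO basis and the charges are IAO charges, at B3LYP-D3(BJ)/def2-SVP on the data set's geometries. For the proton transfer, O1-H1 has made 79% of its change in bond order at the transition state, and H1-N8 has made 77% of its change in bond order. On this pair of bonds: O1-H1 and H1-N8 are about equally far along at the transition state. For the carbon framework, C7-C9 has made 44% of its change in bond order at the transition state, and C9-C4 has made 28% of its change in bond order. Set against the proton: at the transition state, H1-N8 is further along than C9-C4, and O1-H1 is further along than C7-C9 at the transition state. For the four bonds as a group, on average the four forming and breaking bonds stand at 57% of their change in bond order at the transition state, and the calculation gives a synchronicity of 0.75 at the transition state. The two bonds that change order only stand at a bond order of 1.40 for C7-O1 at the transition state and a bond order of 1.46 for C4-N8. The charges place C9 with a charge of -0.38 e beside C4 with a charge of 0.24 e.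

For the energies a convention is needed: what follows is electronic energy at B3LYP-D3/TZVP in the gas phase wherever nothing else is named, with each barrier counted from the separate reactants, each as the data set optimised it on its own. The RGD1 data set gives the energies, at B3LYP-D3/TZVP; ours, on the set's geometries, are the bond orders and charges, at B3LYP-D3(BJ)/def2-SVP; the set assigned the saddle point to this reaction with a trained classifier, and it reports no path followed from it at a DFT level. The calculation gives a barrier of 21.6 kcal/mol in electronic energy at B3LYP-D3/TZVP in the gas phase (above the separate reactants, each as the data set optimised it on its own). For the two sides it gives a reaction energy in electronic energy at B3LYP-D3/TZVP in the gas phase (between the molecules of the two sides, each as the data set optimised it on its own) that comes to -37.8 kcal/mol. For the way back the calculation gives a 59.4 kcal/mol reverse barrier in electronic energy at B3LYP-D3/TZVP in the gas phase (above the product as the data set optimised it on its own).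

The verdicts can be taken item by item. On the character of the transition state: the blind forecast that the transition state would be central holds: this is a central transition state. On the new carbon-carbon contact: the blind forecast of 2.25 Å for C9-C4 at the transition state is 0.26 Å shorter than the calculated value. On the oxygen-hydrogen distance: the forecast of 1.15 Å for O1-H1 is 0.36 Å shorter than the calculated value. On the barrier: the blind forecast of 31.0 kcal/mol for the barrier in electronic energy at B3LYP-D3/TZVP in the gas phase (above the separate reactants, each as the data set optimised it on its own) lies 9.4 kcal/mol over the calculated value. A second calculation, at the more reliable ωB97M-V/def2-TZVP//B3LYP-D3(BJ)/def2-SVP and with each molecule at its lowest located minimum, gives this step a forward barrier of 29.4 kcal/mol.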